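Which bonds have to be made, and which broken, as you read across `N#CC[C:7](=[O:9])[CH:8]=[C:3]=[O:6].C[CH:2]=[O:5]>>C[C@H:2]1[O:9][C:7](CC#N)=[CH:8][C:3](=[O:6])[O:5]1` from left to right? Two bonds are new on the product side, O9-C2 and C3-O5, and no pair of atoms bonded on the left comes apart on the right. As drawn, from left to right, this step is a [4+2] cycloaddition of an alpha-oxoketene with a carbonyl compound to a 1,3-dioxin-4-one.

What do you start from? One molecule is the ketene `N#CC[C:7](=[O:9])[CH:8]=[C:3]=[O:6]`: C3 is its ketene carbon, C8 is the carbon double-bonded to it, and C7 is a ketone carbon with O9 as its oxygen. The other is acetaldehyde, `C[CH:2]=[O:5]`, with C2 as its carbonyl carbon and O5 as its oxygen. And what do you end with? One molecule stands on the right, `C[C@H:2]1[O:9][C:7](CC#N)=[CH:8][C:3](=[O:6])[O:5]1`, and it contains a six-membered ring. Where does the aldehyde end up in that ring? Its carbon takes the ketone oxygen through O9-C2, and its oxygen takes the ketene carbon through C3-O5. What happens to the double bonds of the left side? C2-O5 drops to a single bond, and so do O9-C7 and C8-C3, while C7-C8 rises to a double bond. What sits at the reacting atoms? You have a methyl group on C2, which is a stereocentre in the product as drawn, and a cyanomethyl group on C7.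

A single level serves throughout, B3LYP-D3(BJ)/def2-SVP in the gas phase, for geometries and harmonic frequencies too; a reaction energy here is the product side's energy less the reactant side's, taken between the separate, relaxed molecules of the two sides; throughout this class two molecules become one; each species counts as an ideal gas at 1 atm, 298.15 K. For this step the calculation gives a reaction energy of -31.9 kcal/mol in electronic energy and of -12.0 kcal/mol in free energy: its correction is +19.9 kcal/mol. +15.8 kcal/mol is the entropy term by itself: two freely moving molecules have become one, which trades translation and rotation for vibration; the rest of the correction, +4.1 kcal/mol, is zero-point energy and thermal enthalpy. Across all classes, over 22,021 computed steps in which two molecules become one (none larger than 28 non-hydrogen atoms), the corrections have their median at +18.1 kcal/mol; +16.1 kcal/mol to +19.7 kcal/mol holds four in five; for a step whose class is not counted, that gives: electronic reaction energy plus 18.1 kcal/mol, margin 2.0 kcal/mol. The margin is too narrow for some kinds of joining, though, whose correction is only about 15 kcal/mol. +19.7 kcal/mol is the median correction of 473 counted steps of this one class; four in five of them lie from +18.8 kcal/mol to +20.5 kcal/mol; the step told here stands inside that range. Knowing the class sharpens the estimate: add 19.7 kcal/mol to the electronic reaction energy of a further step to reach the one in free energy, margin 0.9 kcal/mol, that range's farthest reach from its median; it is the correction's spread that the margin measures: how accurate the reaction energy is at this level is another matter. For this step the coarser estimate is -13.8 kcal/mol, the computed value -12.0 kcal/mol: 1.8 kcal/mol away, inside the coarser rule's margin of 2.0 kcal/mol. The class's rule yields -31.9 kcal/mol plus 19.7 kcal/mol, that is -12.2 kcal/mol, and leaves 0.2 kcal/mol to the computed -12.0 kcal/mol: inside the class's margin of 0.9 kcal/mol; here the class's rule comes nearer.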